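The question is which bonds change in the step `COc1cccc(/[C:4](=[CH:6]/[CH:2]=[N:1]/C)[CH3:8])c1>>COc1cccc([C:4](/[CH:6]=[CH:2]\[NH:1]C)=[CH2:8])c1`, and what barrier it has.

The reactant carries a phenyl ring with a methoxy group meta to C4 on C4, beside the methyl carbon C8 that holds H8, and N1 bears a methyl group and no hydrogen. C6 and C2 each bear one hydrogen. As drawn, from left to right, this step is a [1,5] sigmatropic shift of hydrogen from a methyl group, cis to the imine carbon and facing the lone pair of nitrogen, to the nitrogen of a 1-azadiene, giving a dienamine.

In the reactant the chain of reacting atoms runs from C8 through C4, C6 and C2 to N1, with double bonds drawn at C4-C6 and C2-N1. The H8-C8 bond breaks and the H8-N1 bond forms. C8-C4 rises to a double bond and C6-C2 rises to a double bond, while C4-C6 drops to a single bond and C2-N1 drops to a single bond. The product has the former H8 on N1 beside the methyl group, and C8 is now a methylene end on C4, which keeps the aryl ring.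

On geometries from B3LYP-D3(BJ)/def2-SVP throughout: electronic energies in the gas phase, with barriers from the reactant at its lowest located minimum. 25.8 kcal/mol at B3LYP-D3(BJ)/def2-SVP, 28.3 kcal/mol at B3LYP-D3(BJ)/def2-TZVP: this step's barrier moves by +2.5 kcal/mol between the two. The median move among 193 steps of its class computed alike is +1.8 kcal/mol; eight of ten moves range from +1.5 kcal/mol to +2.7 kcal/mol: this step lies inside that span. On a next step computed alike the B3LYP-D3(BJ)/def2-SVP barrier and the class's median together estimate the barrier that B3LYP-D3(BJ)/def2-TZVP would give, allowance 0.9 kcal/mol: the sum lay that near in eight of ten or more of the steps counted. This step's own barriers, 25.8 kcal/mol at B3LYP-D3(BJ)/def2-SVP and 28.3 kcal/mol at B3LYP-D3(BJ)/def2-TZVP, differ by 2.5 kcal/mol; the median puts the sum at 27.6 kcal/mol, a distance of 0.7 kcal/mol: within the allowance. This step belongs to the 193 steps counted.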